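`COC(=O)[C:5](C#N)=[N+:3]=[N-:8].CO[CH:2]=[CH2:7]`

Let us start at the board with the bonds. C5-C2 forms and N8-C7 forms, and nothing is drawn as breaking. C5 is the carbon of `COC(=O)[C:5](C#N)=[N+:3]=[N-:8]` that carries the ester group and the cyano group, and N8 is the terminal nitrogen of the same molecule. C2 is the carbon of `CO[CH:2]=[CH2:7]` that carries the methoxy group, and C7 is its methylene end. C5-N3 drops to a single bond, and C2-C7 drops to a single bond as well. The ring atoms of `COC(=O)[C@@:5]1(C#N)[N:3]=[N:8][CH2:7][C@@H:2]1OC` are C5, N3, N8, C7 and C2. At the saddle point the reacting atoms form a ring of five atoms, with the ester carbonyl group s-trans to the reacting C5-N3 double bond.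

Now we want "the barrier", and there we have to slow down. How high is it, in which kind of energy, and counted from where? We fix one convention before we write any value: barriers are counted from the separated molecules; unless something else is named they are given in electronic energy, in the gas phase, at ωB97M-V/def2-TZVP//B3LYP-D3(BJ)/def2-SVP.

In that convention the calculation gives a barrier of 22.2 kcal/mol in electronic energy above the separated molecules at ωB97M-V/def2-TZVP//B3LYP-D3(BJ)/def2-SVP in the gas phase.

From here we walk through the kinds of energy, one at a time. Zero-point energy is the vibrational energy that a molecule keeps even in its ground vibrational state. With it included we have a barrier of 23.0 kcal/mol in electronic energy with zero-point energy above the separated molecules at ωB97M-V/def2-TZVP//B3LYP-D3(BJ)/def2-SVP in the gas phase. On the geometry level itself, going from electronic energy to electronic energy with zero-point energy at B3LYP-D3(BJ)/def2-SVP in the gas phase moves the barrier, counted from the separated molecules, by 0.7 kcal/mol, which counts as about the same. The next entry on our board is a barrier of 22.6 kcal/mol in enthalpy above the separated molecules at ωB97M-V/def2-TZVP//B3LYP-D3(BJ)/def2-SVP in the gas phase.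

What happens when we go on to free energy? The harmonic treatment yields a barrier of 35.3 kcal/mol in free energy (harmonic, 1 atm) above the separated molecules at ωB97M-V/def2-TZVP//B3LYP-D3(BJ)/def2-SVP in the gas phase. For this move, going from electronic energy to free energy (harmonic, 1 atm) at B3LYP-D3(BJ)/def2-SVP in the gas phase raises the barrier, counted from the separated molecules, by 13.0 kcal/mol. Does the treatment of the low modes matter? With it we write down a barrier of 36.2 kcal/mol in free energy (low modes after Grimme, 1 atm) above the separated molecules at ωB97M-V/def2-TZVP//B3LYP-D3(BJ)/def2-SVP in the gas phase. And the standard state? Keeping that treatment and changing the standard state, we arrive at a barrier of 34.3 kcal/mol in free energy (low modes after Grimme, 1 M) above the separated molecules at ωB97M-V/def2-TZVP//B3LYP-D3(BJ)/def2-SVP in the gas phase.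

Now we turn to the starting point of the count. From which other place can we count? For that second place the computed value is a barrier of 26.3 kcal/mol in electronic energy above the complex of the two partners at ωB97M-V/def2-TZVP//B3LYP-D3(BJ)/def2-SVP in the gas phase. Beside it on the board we write a barrier of 28.0 kcal/mol in free energy (low modes after Grimme, 1 M) above the complex of the two partners at ωB97M-V/def2-TZVP//B3LYP-D3(BJ)/def2-SVP in the gas phase. How far apart do the two zeros lie? By the calculation, counted from the complex of the two partners the barrier in electronic energy at B3LYP-D3(BJ)/def2-SVP in the gas phase is 7.2 kcal/mol higher than counted from the separated molecules. One caution: in a basis of this size each partner borrows the other's basis functions once the two are close, which lowers the complex and the transition state by a few kcal/mol against the separated molecules (basis-set superposition).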